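Start with the groups that flank the moving bond, one molecule at a time, and keep your finger on the atoms that touch the axis. Here is `c1[c:7]2[c:1](-[c:8]3[c:6]4c(cccc4)s[c:5]3[C:2](Nc3sc4c(n3)CCCC4=O)=O)[cH:3]ccc2ccc1`, case A: a benzothiophene whose C8 is bonded to C1 of a naphthalene. Its thiophene ring carries an amide at C5, and the amide nitrogen leads out to a thiazole fused to a cyclohexanone ring. Around C8-C1 of case A, C6 belongs to a fused ring, C5 bears an acyl carbon, C3 bears a hydrogen and C7 belongs to a fused ring. Now look at the amide arm. The group joined through C2-C5 of case A turns as well. The origin of both energies and geometries is OrbMol v2, which is a neural network potential.

Next comes `[c:11]1(-[c:16]2[c:14]3c(C4(CCN(Cc5ccccc5)CC4)O[C@@H](OC)[CH2:9]3)c[s:10]2)[c:12]2c(cc[cH:15]1)cccc2`, case B, where a naphthalene sits on C16 of a thiophene. That thiophene is fused to an oxygen-containing ring with a methoxy group, and a spiro carbon of that ring also belongs to a piperidine whose nitrogen carries a benzyl group. Next to the axis of case B, S10 is bare, C14 belongs to a fused ring, C15 bears a hydrogen and C12 belongs to a fused ring.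

Last is `c1c[cH:17][c:21]2[c:19]([cH:18][nH]c2c1)-[c:20]1[n:23]c(C2CCC2)n2[c:22]1c(ncc2)N`, case C, an indole joined through C19 to C20 of an imidazopyrazine. The fused partner carries an amino group on its pyrazine ring and a cyclobutyl ring on its imidazole ring, and the indole nitrogen still bears its hydrogen. Of the four atoms beside the axis of case C, C18 bears a hydrogen, C21 belongs to a fused ring, N23 is bare and C22 belongs to a fused ring. In each the step is the passage of two linked aromatic rings through one plane.

What has to pass what on the way through? In the flat form of case A C5 lines up with C3, and C6 with C7. Watch the amide carbon C2 on one side and H3 on the other. At the transition state, where C5 of case A meets C3, C2···H3 is down to 2.23 Å. The angle between the two ring planes of case A moves from about 85° through 20° at the saddle point to about 75°.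

Turn now to the second drawing and ask the same thing. In the flat form of case B C14 lines up with C15, and S10 with C12. Here the atoms to watch are H9, on the ring carbon attached to C14, and H15, on C15. At the saddle point, where C14 of case B meets C15, H9···H15 is down to 1.84 Å. The twist about C16-C11 of case B reads 3° at the saddle point, against about 65° in the form it leaves and about 80° in the form it reaches.

In the third drawing, find H17 on the benzene ring of the indole, on the carbon next to C21. At the transition state C21 of case C faces N23 and C18 faces C22. Where C21 of case C passes N23, H17···N23 closes to 2.40 Å at the transition state. The angle between the two ring planes of case C is about 40° in the form it leaves, 20° at the saddle and about 45° in the form it reaches.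

Before you compare, look again at the three drawings side by side. The molecules differ in more than the groups beside the axis. Now the question you came for: how do the barriers rank? Barriers count from the first minimum, as gas-phase electronic energy. The calculation gives you a barrier of 6.4 kcal/mol for case C, and the next drawing brings a climb of 12.5 kcal/mol to the saddle point for case B. Then comes a saddle point 29.9 kcal/mol above the start for case A. A single starting conformer stands behind each barrier. Counted from the start, the final form of case A is 3.5 kcal/mol higher. The potential imitates ωB97M-V with def2-TZVPD. End minus start of case B comes to 0.6 kcal/mol, and the two count as level. A single saddle point was computed in each molecule, and more may exist. End minus start of case C is 0.1 kcal/mol, too little to call one the lower. Ranked by rising barrier: case C, case B, case A.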